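The groups at the reacting atoms stand in the drawing: `[CH:4]#[N+:2][CH2-:8].COC(=O)OC[C:3]#[CH:1]>>COC(=O)OC[C:3]1=[CH:1][CH2:8][N:2]=[CH:4]1`. The step drawn here, read from left to right, is a 1,3-dipolar cycloaddition of a nitrile ylide to an alkyne. The ylide is a chain of three atoms: C4 bears one hydrogen and a triple bond to N2, N2 carries the formal positive charge, and C8, a methylene carbon bonded to N2, carries the formal negative charge. The alkyne is terminal: C1 bears one hydrogen, and C3 bears a methylene group whose oxygen belongs to a methyl carbonate group. Two bonds form between the molecules, C4-C3 and C8-C1, each a carbon-carbon single bond. C3-C1, a triple bond in the alkyne, is a double bond in the product. The product is neutral and holds a new five-membered ring of C3, C1, C8, N2 and C4. In this ring, N2 bears a double bond to C4, C8 is a methylene carbon bonded to C1, and C3 bears the carbonate side chain. Measured from the separated molecules, the two barriers share one level, B3LYP-D3(BJ)/def2-SVP in the gas phase, which also gave geometries and harmonic frequencies; in this class two molecules meet at the saddle point. The energy that vibrations keep at absolute zero, the zero-point energy, differs between starting point and saddle point: that difference is added to the electronic barrier. A correction of +1.1 kcal/mol leads from this step's barrier of 3.6 kcal/mol in electronic energy to 4.7 kcal/mol with zero-point energy. In the 167 steps counted for this class the median correction is +0.9 kcal/mol, four in five from +0.5 kcal/mol to +1.2 kcal/mol; this step's correction lies inside that range. A margin of 0.4 kcal/mol around the electronic barrier plus 0.9 kcal/mol took in at least four in five of these steps: keep it for a further step. 3.6 kcal/mol plus 0.9 kcal/mol makes 4.5 kcal/mol; computed: 4.7 kcal/mol; the gap, 0.2 kcal/mol, lies inside the margin.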